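`[N-:6]=[N+:3]=[O:1].C/[CH:4]=[CH:5]\CC#N>>C[C@@H:4]1[N:6]=[N:3][O:1][C@@H:5]1CC#N`

`[N-:6]=[N+:3]=[O:1].C/[CH:4]=[CH:5]\C=O>>C[C@H:4]1[N:6]=[N:3][O:1][C@H:5]1C=O`

One class holds both reactions shown: taken from left to right as drawn, either one is a 1,3-dipolar cycloaddition of nitrous oxide to an alkene.

One group separates the two reactions: the cyanomethyl member carries a cyanomethyl group where the formyl member carries a formyl group. On the left-hand side of each stand two molecules: nitrous oxide, with the chain O1, N3, N6, and an alkene with the double bond C5-C4. On the right-hand side of each stands one molecule, a ring of five atoms in the sequence O1, N3, N6, C4, C5. The right-hand side has two bonds that the left-hand side lacks: O1-C5 and N6-C4 are new. O1-N3 drops to a single bond, and C5-C4 drops to a single bond. The formal charges on N6 and N3 are gone. The changed group sits directly on C5, an atom whose bonds change: on an alkene carbon at the left, on the ring carbon bonded to O1 at the right.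

The reaction energies compared come from the single level B3LYP-D3(BJ)/def2-SVP, for the gas phase; lower means further towards the negative; at 1.0 kcal/mol or less apart, two reaction energies are too close to call; right-hand side less left-hand side, taken between the separate, relaxed molecules of the two sides: that is either member's reaction energy; neither kind of energy has structures of its own: structures and harmonic frequencies are those of B3LYP-D3(BJ)/def2-SVP; in the free energies the temperature is 298.15 K and each molecule is an ideal gas at 1 atm; a product that is one molecule has less free motion than the two reactants had, and only the free energy counts that loss of entropy. In electronic energy the reaction energy of the cyanomethyl member is -8.9 kcal/mol and that of the formyl member -2.5 kcal/mol: the cyanomethyl member is lower in reaction energy by 6.4 kcal/mol. In free energy the cyanomethyl member shows a reaction energy of 6.3 kcal/mol, the formyl member one of 11.2 kcal/mol: the cyanomethyl member is lower in reaction energy by 4.9 kcal/mol. The difference, the formyl member's reaction energy less the cyanomethyl member's, is what a formal exchange would cost or give: the formyl member's reaction forwards together with the cyanomethyl member's backwards. As the kind of energy changes, the cyanomethyl member's reaction energy shifts by +15.2 kcal/mol, the formyl member's by +13.7 kcal/mol; that takes the difference from +6.4 kcal/mol to +4.9 kcal/mol: a change of 1.5 kcal/mol. Within the class (242 counted pairs from 211 reactions), one reaction energy shifts by 14.5 kcal/mol and a pair's difference by 0.4 kcal/mol (median sizes); in eight pairs out of ten the difference changes by 0.9 kcal/mol at most; 177 pairs can be ranked in electronic energy, and in free energy the ranking is unchanged in 162, reversed in none and lost, as too close, in 15; the pairs counted for the class include this pair. For one more pair from the class, the difference in electronic energy is kept as the estimate in free energy, with 0.9 kcal/mol either way covering eight cases out of ten; the lower member stays the lower in 162 of 177 pairs that can be ranked; for a single reaction energy the median shift is 14.5 kcal/mol: at least twice a difference's 0.4 kcal/mol; agreement between the two settings is counted; the accuracy of the harmonic treatment is a separate matter. For this pair the rule is off by 1.5 kcal/mol, a miss outside the 0.9 kcal/mol that covers eight pairs in ten; the ranking is the same both times: the cyanomethyl member lies lower in electronic energy and in free energy.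

How often such an estimate holds was counted on some computed cases of the class; for further cases it may hold less often.

With the geometries unchanged, a better level, ωB97M-V/def2-TZVP, gives electronic reaction energies of -13.6 kcal/mol for the cyanomethyl member and -9.6 kcal/mol for the formyl member.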